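`CC[N+:5](=[CH2:3])[O-:9].C[C:2]#[C:8]c1ncco1`

Let us put the ring of five atoms on the board. We walk around it: C3 to N5, N5 to O9, O9 to C8, C8 to C2, and C2 back to C3. The whole step as drawn is `CC[N+:5](=[CH2:3])[O-:9].C[C:2]#[C:8]c1ncco1>>CC[N:5]1[CH2:3][C:2](C)=[C:8](c2ncco2)[O:9]1`.

The step drawn here, read from left to right, is a 1,3-dipolar cycloaddition of a nitrone to an alkyne.

Three of those links already exist in the two molecules. In `CC[N+:5](=[CH2:3])[O-:9]`, C3 is a methylene end, double-bonded to N5; N5 carries the ethyl group and the formal positive charge, and O9, bonded to N5, carries the formal negative charge. In `C[C:2]#[C:8]c1ncco1`, C2 and C8 are joined by the triple bond; C2 bears the methyl group and C8 bears the oxazole ring.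

The two missing links are C3-C2 and O9-C8, and these are the two bonds that form. In `CC[N:5]1[CH2:3][C:2](C)=[C:8](c2ncco2)[O:9]1`, C3-N5 drops to a single bond, C2-C8 is drawn as a double bond, and the formal charges are gone. The methyl group stays on C2 and the oxazole ring stays on C8, while O9 ends up bonded to both N5 and C8. Now we walk the path from the reactant end to the product end.

For the energies: what follows is electronic energy at B3LYP-D3(BJ)/def2-SVP in the gas phase, with each barrier counted from the complex of the two partners, wherever nothing else is named. Bond orders are Wiberg bond orders in the IAO basis and charges are IAO charges.

We keep our eyes on C3 and C2, and on O9 and C8. Once 1% of the stretch of the path in which the bonds change lies behind, the electronic energy at B3LYP-D3(BJ)/def2-SVP in the gas phase has come to 6.8 kcal/mol above the complex of the two partners; C3-C2 measures 2.62 Å (bond order 0.07), O9-C8 measures 2.56 Å (0.05).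

How high is the transition state? The calculation gives the step a barrier that comes to 15.1 kcal/mol above the complex of the two partners, in electronic energy at B3LYP-D3(BJ)/def2-SVP in the gas phase. Beside it stands a barrier that comes to 19.1 kcal/mol above the complex of the two partners, in electronic energy at ωB97M-V/def2-TZVP//B3LYP-D3(BJ)/def2-SVP in the gas phase.

Where does the transition state lie on the way? 36% of the stretch of the path in which the bonds change lies before the transition state.

And how far have the two forming bonds come there? The two forming bonds have made 32% of their change in bond order at the transition state, on average: by that measure (under 40% early, over 60% late) it is early; where it lies on the way, in per cent of the stretch, is another measure.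

Do C3-C2 and O9-C8 change together, or one after the other? Along the path C3-C2 changes before O9-C8. Put as progress, C3-C2 has made half of its change by 41% of the stretch of the path in which the bonds change, while O9-C8 has made half of its change by 64% of that stretch. Along the path the bonds change in one stage.

Back to C3 and C2, and to O9 and C8. Once 97% of the stretch of the path in which the bonds change lies behind, the electronic energy at B3LYP-D3(BJ)/def2-SVP in the gas phase has come to 23.8 kcal/mol below the complex of the two partners; C3-C2 measures 1.53 Å (bond order 0.97), O9-C8 measures 1.47 Å (0.94). At 97% of that stretch the path is not yet at its end: the energy there lies 17.8 kcal/mol above the minimum at the product end of the path. The step has a -41.6 kcal/mol reaction energy between the minima at the two ends of the path, in electronic energy at B3LYP-D3(BJ)/def2-SVP in the gas phase.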